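What does this step join, and what sits at the atoms that react?

Read the groups at the reacting atoms straight off the drawing: `C=C[N:9]=[N+:8]=[N-:5].C[C:7](C)=[CH2:2]>>C=C[N:9]1[N:8]=[N:5][C:7](C)(C)[CH2:2]1`. As drawn, from left to right, this step is a 1,3-dipolar cycloaddition of an azide to an alkene. On the left stands vinyl azide, `C=C[N:9]=[N+:8]=[N-:5]`, a chain of three nitrogens with a vinyl group on its end atom N9; N8 carries the formal positive charge, N5 the formal negative one, and N5 has no further substituent. Its partner is isobutene, `[CH2:2]=[C:7](C)C`: C2 is a methylene end with two hydrogens, and C7 bears two methyl groups. On the right stands one molecule, the triazoline `C=C[N:9]1[CH2:2][C:7](C)(C)[N:5]=[N:8]1`, a ring of five atoms with no formal charges. The new bonds are N9-C2 and N5-C7: two bonds form. N9-N8 drops to a single bond, and C2-C7 drops to a single bond.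

The two levels differ in how the energy is computed, not in the structures: the geometries are those of B3LYP-D3(BJ)/def2-SVP; reaction energies are differences between the separate, relaxed molecules of the two sides; the energies are electronic, in the gas phase. The reaction energy of this step is -31.3 kcal/mol at B3LYP-D3(BJ)/def2-SVP, -34.1 kcal/mol at ωB97M-V/def2-TZVP, a shift of -2.8 kcal/mol. Among the 636 steps counted for this class, the same change of level shifts the reaction energy by -2.8 kcal/mol in the median, by -3.9 kcal/mol to -1.6 kcal/mol in eight of ten; among those counted, this step lies inside that span. On a further step of the class, take 2.8 kcal/mol off the value at B3LYP-D3(BJ)/def2-SVP, and the result estimates that step's reaction energy at ωB97M-V/def2-TZVP, allowing 1.2 kcal/mol, as far as that span reaches from the median; that margin is on the change of level alone. On this step -31.3 kcal/mol less 2.8 kcal/mol gives -34.1 kcal/mol, which is the value computed at ωB97M-V/def2-TZVP to the tenth.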